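Student: How high is the barrier for splitting `N/C=C\C=O` into `C#C` and `NC=O` in one step, and what does the transition state look like?

Let us begin with what a forecaster had in hand before any calculation. It had the drawn structures, the list of bonds that change, the method and the medium. It had no energy, no length and no bond order. With labels the step reads `O=[CH:9]/[CH:1]=[CH:5]\[NH2:3]>>[CH:1]#[CH:5].O=[CH:9][NH2:3]`.

The drawing itself tells us this. The amino nitrogen N3 sits on the vinyl carbon C5, and C5 is doubly bonded to C1. C1 carries the aldehyde carbon C9. In the products N3 is attached to C9, and the two carbons C1 and C5 leave as a molecule of their own. N3-C9 forms. C9-C1 breaks. N3-C5 breaks. The reacting atoms N3, C5, C1 and C9 form a ring of four atoms at the transition state.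

From there the forecaster reasoned toward a barrier. It argued that a closed array of four reacting centres would have no special electronic stabilisation. It pictured the nitrogen having to bridge C5 and C9 at an acute angle. It thought that the conjugation from the nitrogen lone pair through the double bond to the carbonyl group would be given up on the way to the top. It reasoned that the carbonyl carbon should attract the nitrogen, and it judged that this help would be outweighed by the cost of cutting a conjugated carbon-carbon bond and a vinylic carbon-nitrogen bond in one act. The barrier was therefore expected to be very high.

On the geometry, the forecaster expected both breaking bonds to be stretched without being gone. It guessed that N3-C5 would be the shorter of the two, since it thought the vinylic bond to be stiffer and slower to give way. The forecaster concluded that partial making and partial breaking would balance, and it expected a transition state in the middle of the path.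

Now to the calculation, starting with geometry. Take the carbon-carbon bond to the aldehyde group: the optimised structures have C9-C1 measuring 1.44 Å at the reactant end of the path and C9-C1 measuring 2.60 Å at the transition state. On this distance, the forecast of 2.05 Å for C9-C1 was 0.55 Å too short.

Next the bond from nitrogen to the vinyl carbon, for which the calculation finds N3-C5 measuring 1.34 Å at the reactant end of the path and N3-C5 measuring 1.80 Å at the transition state. The forecast of 1.95 Å for N3-C5 was 0.15 Å too long, which counts as a hit.

The new bond completes the ring of reacting atoms. Here the saddle point shows N3-C9 measuring 1.47 Å, to be set beside N3-C9 measuring 1.35 Å at the product end of the path.

Lengths are one gauge of how far each bond has come; bond orders are another. A word on terms: by bond order is meant the Wiberg bond order in the IAO basis, by charge the IAO charge, at B3LYP-D3(BJ)/def2-SVP. The two breaking bonds can be set side by side: the bond order of C9-C1 at the transition state, 0.08, is smaller than that of N3-C5, 0.53. The forming bond has a bond order of 0.91 for N3-C9 at the transition state, and the carbon pair that leaves has a bond order of 2.28 for C5-C1. Counted as progress, C9-C1 has covered 93% of the way to its product bond order, while N3-C9 has covered 71% of the way to its product bond order and N3-C5 has covered 61% of the way to its product bond order. Over the whole set, the three forming and breaking bonds have made 75% of their change in bond order on average. Where the saddle point lies on the path: the blind forecast that the transition state would be central does not hold: the transition state is late.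

What remains is your question about height. For the convention, the level is ωB97M-V/def2-TZVP//B3LYP-D3(BJ)/def2-SVP in the gas phase and the energies are given in electronic energy, unless something else is named; a barrier is counted from the minimum at the reactant end of the path. The two ends of the path are separated by a reaction energy in electronic energy between the minima at the two ends of the path at ωB97M-V/def2-TZVP//B3LYP-D3(BJ)/def2-SVP in the gas phase that comes to 34.4 kcal/mol. The climb to the saddle point comes out as a barrier in electronic energy above the minimum at the reactant end of the path at ωB97M-V/def2-TZVP//B3LYP-D3(BJ)/def2-SVP in the gas phase that comes to 88.7 kcal/mol. As for the height, the blind forecast of 72.0 kcal/mol for the barrier in electronic energy above the minimum at the reactant end of the path at ωB97M-V/def2-TZVP//B3LYP-D3(BJ)/def2-SVP in the gas phase was 16.7 kcal/mol too low.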